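Notes to self, starting from the groups on and next to the reacting atoms, as drawn: `N#Cc1cccc(/[CH:8]=[CH:5]/[CH2:6][SiH3:4])c1>>N#Cc1cccc([C@@H:8]([CH:5]=[CH2:6])[SiH3:4])c1`. The step drawn here, read from left to right, is a 1,3-silyl shift of an allylsilane.

Left-hand side, atom by atom. Si4 is a silyl group: three hydrogens on silicon and one single bond to the methylene carbon C6. C6 carries two hydrogens and is joined to C5. C5 is an alkene carbon with one hydrogen, double-bonded to C8. C8 is the other alkene carbon, with one hydrogen and the benzene ring. The alkene is drawn trans, with C6 and the ring on opposite sides of it. The ring carries a cyano group meta to C8, and its other four ring positions keep their hydrogens. The reacting chain has no heteroatom on it apart from Si4, and Si4 has no substituent besides its hydrogens and the one carbon.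

Now the changes, all among Si4, C6, C5 and C8. One bond forms, one breaks, and two change order. Si4-C6 breaks, so the silyl group leaves the methylene carbon. Si4-C8 forms, so silicon now sits on the carbon that bears the ring. Along the three-carbon chain, C5-C8 drops to a single bond and C6-C5 rises to a double bond. No hydrogen changes its atom, and the ring and the cyano group keep all their bonds. New in the product: a vinyl group made of C5 and a terminal methylene C6, and a stereocentre at C8, drawn with one configuration, bearing hydrogen, the ring, silyl and vinyl.

Gas phase, electronic energies, barriers from the reactant at its lowest located minimum; the geometries come from B3LYP-D3(BJ)/def2-SVP.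

This step's barrier is 49.9 kcal/mol at B3LYP/def2-SVP and 47.6 kcal/mol at B3LYP-D3(BJ)/def2-SVP: it moves by -2.3 kcal/mol. Among the 138 steps of its class computed alike the median move is -1.6 kcal/mol; between -2.6 kcal/mol and -0.4 kcal/mol lie eight of ten: this step lies inside that span. In eight of ten or more of these steps the class's median, added to the barrier at B3LYP/def2-SVP, gave the barrier at B3LYP-D3(BJ)/def2-SVP to within 1.2 kcal/mol: on a next step of the class computed alike allow for that much. For this step too the sum came within the allowance: 48.3 kcal/mol, 0.7 kcal/mol from its barrier at B3LYP-D3(BJ)/def2-SVP; without the median added the miss is 2.3 kcal/mol; this step is one of the 138 steps counted.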